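What the forecaster could see was the drawn reaction, `O=[C:3]1[O:5][CH:2](O)[CH2:6][NH:1]1>>[H]/[N:1]=[CH:6]/[CH2:2]O.O=[C:3]=[O:5]`, with the list of bonds that change, the level of theory and the medium; what it could not see was any number from the calculation. The drawing itself says a good deal. The reactant `O=[C:3]1[NH:1][CH2:6][CH:2](O)[O:5]1` is a five-membered ring in which C3 sits between N1 and O5, and C2 bears a hydroxyl group. On the product side stand two molecules, `[H]/[N:1]=[CH:6]/[CH2:2]O` and `O=[C:3]=[O:5]`. Between the two pictures N1-C3 breaks and C2-O5 breaks, so that C3 and O5 belong to the small product. The hydrogen H6 changes its carbon: C6-H6 breaks and C2-H6 forms. C6-N1 rises to a double bond, and so does C3-O5. The reacting atoms make up a ring of six.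

From these structures the forecaster reasoned that four bonds changing in one event would be costly. It thought that the shift of a hydrogen between neighbouring carbons should be geometrically awkward, and that H6 would have to bridge the two carbons with both of its contacts stretched. The forecaster argued that such a shift should carry a large cost of its own. It reasoned further that N1-C3 is an amide-type bond whose stabilisation would have to be given up. The release of the small product and the new double bond were expected to help the products rather than the saddle point. The forecaster held that the hydroxyl group on C2 could ease the barrier only slightly. On the geometry, the forecaster pictured H6 roughly equidistant from its two carbons, and it pictured N1-C3 as stretched but not yet gone. With bond breaking and hydrogen transfer both expected to be partly done, the forecaster concluded that the transition state should be central.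

The geometry comes next. The calculation gives lengths of 1.47 Å for C2-H6 and 1.29 Å for C6-H6 and 1.59 Å for N1-C3 and 2.52 Å for C2-O5 at the transition state. For the hydrogen, C2-H6 at the transition state, 1.47 Å, is longer than C6-H6, 1.29 Å. A word on definitions is needed here: the charges are IAO charges and the bond orders are of Wiberg's kind, in the IAO basis, at B3LYP-D3(BJ)/def2-SVP on the data set's geometries. In these terms the calculation finds that C2-H6 stands at 36% of its change in bond order at the transition state, and that N1-C3 stands at 37% of its change in bond order. For the two ring bonds, the bond order of C2-O5 at the transition state, 0.10, is smaller than that of N1-C3, 0.72, and C2-O5 stands at 89% of its change in bond order at the transition state. Over the whole set, on average the four forming and breaking bonds stand at 52% of their change in bond order.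

The energies need their convention: energies are given in electronic energy at B3LYP-D3/TZVP in the gas phase, unless something else is named, and a barrier is counted from the reactant as the data set optimised it on its own. The energies are the RGD1 data set's own, at B3LYP-D3/TZVP; the set assigned the saddle point to this reaction with a trained classifier and reports no path followed from it at a DFT level; bond orders and charges are ours, at B3LYP-D3(BJ)/def2-SVP on the data set's geometries. The calculation gives a 65.7 kcal/mol barrier in electronic energy at B3LYP-D3/TZVP in the gas phase (above the reactant as the data set optimised it on its own). For the two sides it gives a reaction energy of 9.2 kcal/mol in electronic energy at B3LYP-D3/TZVP in the gas phase (between the molecules of the two sides, each as the data set optimised it on its own). The back reaction has a 56.5 kcal/mol reverse barrier in electronic energy at B3LYP-D3/TZVP in the gas phase (above the separate products, each as the data set optimised it on its own).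

The verdicts can now be taken item by item. On the height of the barrier, the blind forecast of 58.0 kcal/mol for the barrier in electronic energy at B3LYP-D3/TZVP in the gas phase (above the reactant as the data set optimised it on its own) came out 7.7 kcal/mol too low. On the forming bond to hydrogen, the blind forecast of 1.40 Å for C2-H6 at the transition state came out 0.07 Å too short, which counts as a hit. On the breaking bond to nitrogen, the forecast of 1.85 Å for N1-C3 came out 0.26 Å too long. On the position of the saddle point, the blind forecast that the transition state would be central holds: the transition state is central.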